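How far along its path does the saddle point of this step lie, and where does that stand among steps of its kind: `c1ccc([C:2]#[N+:6][CH2-:5])cc1.Fc1cccc([C:1]#[CH:4])c1>>Fc1cccc([C:1]2=[CH:4][C:2](c3ccccc3)=[N:6][CH2:5]2)c1`?

C2-C4 and C5-C1 have to be made, and those are the two new bonds of the step. No bond breaks outright. C4-C1 drops to a double bond. C5-N6 is drawn as a single bond on both sides of the arrow.

Now take the two molecules one at a time. The first is `[CH2-:5][N+:6]#[C:2]c1ccccc1`. Its chain of reacting atoms runs from C2, through N6, to C5. C2 carries a phenyl ring and is joined to N6 by a triple bond. N6 bears the formal positive charge. C5 is a methylene end, and it bears the formal negative charge. The second molecule is `[CH:4]#[C:1]c1cccc(F)c1`. Its triple bond joins C1 and C4, and C4 is the end of the chain, with one hydrogen on it. C1 carries a benzene ring, and that ring has a fluorine in the meta position.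

As drawn, from left to right, this step is a 1,3-dipolar cycloaddition of a nitrile ylide to an alkyne.

Each new bond runs from one molecule to the other, and the pairing is fixed by the labels. C2, the carbon with the phenyl ring, is joined to C4, the carbon with the hydrogen. C5, the methylene end, is joined to C1, the carbon with the fluorinated ring. Each of these four atoms therefore has a partner in the other molecule. Look next at what the reacting atoms bear. C1 and C2 each carry an aromatic ring, C4 carries one hydrogen and C5 carries two, and N6 has no group of its own. The fluorine stands on a ring carbon, and it is attached to none of the reacting atoms.

The product is `Fc1cccc([C:1]2=[CH:4][C:2](c3ccccc3)=[N:6][CH2:5]2)c1`, and it holds a five-membered ring. Going round that ring, the atoms are C5, N6, C2, C4 and C1, and C1 links back to C5. As drawn, C1 and C4 share a double bond in the ring, and C2 and N6 share another. C5 stands between N6 and C1 as a ring methylene. The phenyl ring remains on C2, and the fluorinated ring remains on C1.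

A bond's progress is the share made of its change in Wiberg bond order from end to end of the path; the energies, electronic, in the gas phase, at B3LYP-D3(BJ)/def2-SVP, count from the complex of the two partners. The step has a barrier of 8.7 kcal/mol and a reaction energy of -89.8 kcal/mol. At the saddle point C2-C4 measures 2.33 Å (bond order 0.24) and C5-C1 measures 2.67 Å (bond order 0.15). On the mean the two forming bonds have come 18% of their way at the saddle point; the 69 steps of its class computed alike show a median of 17%, eight of ten between 15% and 20%: this step lies inside that span. Halved at the median of their reaction energies, -89.7 kcal/mol, these steps show a median of 16% at the saddle points of the more downhill half and of 19% in the other half: in this class the bonds have come less far at the saddle points of the more downhill steps; this step is of the more downhill half. Beside two other classes computed alike, from the most downhill on, each with its median reaction energy and the median of how far the bonds have come at its saddle points: this step's class, 69 steps: -89.7 kcal/mol, 17%; a transfer of two hydrogens from an amine borane to an imine, 54 steps: -19.8 kcal/mol, 38%; a loss of carbon dioxide from a 1,3,4-oxathiazol-2-one to a nitrile sulfide, 201 steps: +8.4 kcal/mol, 62%. In this step's class the bonds have come within 3 points of the class's median in eight of ten or more of the steps: so much to allow for on a next step of the class; less far the more downhill that next step is.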